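The question is which bonds change in the step `C[N+:9]([C-:3](c1ccccc1Cl)[CH:2]=[CH2:5])=[CH2:1]>>C[N:9]1[C:3](c2ccccc2Cl)=[CH:2][CH2:5][CH2:1]1`, and what the barrier of that step comes to. As drawn, from left to right, this step is a 1,5-electrocyclisation of a C-vinyl azomethine ylide. One bond has to be made, C1-C5, and as drawn no bond is broken; three bonds change their order. N9-C1 drops to a single bond, C2-C5 drops to a single bond, and C3-C2 rises to a double bond. The reactant is an open chain of five reacting atoms, running C1, N9, C3, C2, C5, with a positive formal charge on N9 and a negative formal charge on C3. N9 carries three groups: a methyl group, the methylene end C1, held by a double bond, and C3, held by a single bond. C3, the middle atom of the chain, bears two further groups: a phenyl ring with chlorine at its ortho position, and the vinyl group made of C2 and C5. In that vinyl group C2 carries one hydrogen and C5 is a methylene end with two hydrogens. The two ends of the chain, C1 and C5, therefore bear hydrogens alone, and each is held by a double bond to its neighbour. No hydrogen changes place in this step. The product is neutral and holds a ring of five atoms, N9, C3, C2, C5 and C1, closed by the new C1-C5 bond; C1 and C5 are now saturated methylene carbons, and the ring's one double bond lies between C3 and C2, with the chlorophenyl group on C3 and the methyl group on N9. Electronic energies in the gas phase, barriers from the reactant at its lowest located minimum; both levels on geometries from B3LYP-D3(BJ)/def2-SVP. 13.0 kcal/mol at B3LYP-D3(BJ)/def2-SVP, 13.2 kcal/mol at B3LYP-D3(BJ)/def2-TZVP: this step's barrier moves by +0.2 kcal/mol between the two. The class's own record, 93 steps computed alike: a median move of +0.5 kcal/mol, eight of ten from +0.3 kcal/mol to +1.0 kcal/mol: this step lies under the lower end of that span. The class's median move, +0.5 kcal/mol, is small: what counts on a next step of this class computed alike is the allowance: the barrier at B3LYP-D3(BJ)/def2-SVP with the median added came within 0.5 kcal/mol of the barrier at B3LYP-D3(BJ)/def2-TZVP in eight of ten or more of these steps. For this step too the sum came within the allowance: 13.5 kcal/mol, 0.3 kcal/mol from its barrier at B3LYP-D3(BJ)/def2-TZVP; the allowance is the longer of the span's two sides, so a step beyond the span's nearer end can still lie within the allowance; without the median added the miss is 0.2 kcal/mol; this step is one of the 93 steps counted.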